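`[Br-:5].C1CC1[CH2:9][Br:1]`

What the forecaster could see was a drawing and a list: a bromide ion, `[Br-]`, and a primary bromide, `BrCC1CC1`, whose methylene carbon C9 hangs on a three-membered ring. It was also told which bonds change, the method and the medium. What it could not see was any number from the calculation. The whole step reads `[Br-:5].C1CC1[CH2:9][Br:1]>>C1CC1[CH2:9][Br:5].[Br-:1]`. Br5-C9 forms and C9-Br1 breaks, and the product is the same molecule as the starting bromide with another bromine on it.

The forecaster reasoned that an exchange of one bromide for another is symmetric. It reasoned that the two sides are then alike in energy, so the transition state should sit midway and be central. The two partial bonds were expected to have identical lengths. For the size of those lengths, the forecaster thought of an ordinary carbon-bromine single bond and of the stretch that each partial bond should show in a symmetric bromide exchange. It reasoned that the ring presses only mildly on the reacting carbon, and it guessed one and the same value for both bonds.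

For the barrier the forecaster argued from the ring next to C9. The ring should get somewhat in the way of the incoming bromide, in the forecaster's view. The forecaster thought that the ring could also feed electron density toward the reacting carbon at the transition state. The two effects were expected to cancel roughly, so the barrier should come close to that of an ordinary primary bromide exchange in a polar aprotic continuum. The forecaster reasoned that the continuum would stabilise the localised charge of free bromide better than the spread-out charge of the transition state.

Now to the calculation, with names for the two molecules: partner A is `[Br-]`, which bears Br5, and partner B is `BrCC1CC1`, which bears Br1 and C9. The geometry comes before any energy. In the starting bromide the optimised structure has C9-Br1 measuring 2.01 Å at the reactant end of the path. At the saddle point the incoming bromide is found with Br5-C9 measuring 2.77 Å at the transition state. On that distance, the forecast of 2.47 Å for Br5-C9 is 0.30 Å shorter than the calculated value. The departing bromine shows C9-Br1 measuring 2.76 Å. The forecast of 2.47 Å for C9-Br1 is 0.29 Å shorter than the calculated value. The three atoms make an angle Br5-C9-Br1 of 149° at the transition state, and the saddle point has a single imaginary frequency of 188i cm-1. In that vibration, of the stretching of the two forming and breaking bonds in the imaginary mode, Br5-C9 makes up 50%.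

The next question is how high the saddle point lies. A word on conventions for that: the level is ωB97M-V/def2-TZVP//B3LYP-D3(BJ)/ma-def2-SVP (with p functions on hydrogen) in a conductor-like polarizable continuum model of acetonitrile and the energies are given in electronic energy, unless something else is named; a barrier is counted from the separated molecules; the geometries were optimised in that medium too. The calculation also looks at each partner in the shape it has at the saddle point; the 0.0 kcal/mol of electronic energy to distort partner A, the 18.7 kcal/mol of electronic energy to distort partner B and the electronic interaction energy of -6.5 kcal/mol between them add up to the barrier of 12.2 kcal/mol in electronic energy above the separated molecules at B3LYP-D3(BJ)/ma-def2-SVP (with p functions on hydrogen) in a conductor-like polarizable continuum model of acetonitrile. The choice of functional is worth a look as well: with the saddle point and the minima on both sides kept as optimised at B3LYP-D3(BJ)/ma-def2-SVP (with p functions on hydrogen), the barrier in electronic energy above the separated molecules in a conductor-like polarizable continuum model of acetonitrile comes to 12.2 kcal/mol at B3LYP-D3(BJ)/ma-def2-SVP (with p functions on hydrogen), 17.1 kcal/mol at M06-2X/def2-TZVP, 16.0 kcal/mol at PBE0-D3(BJ)/def2-TZVP, 18.0 kcal/mol at ωB97X-D/def2-TZVP and 17.0 kcal/mol at ωB97M-V/def2-TZVP. The reference value is a barrier in electronic energy above the separated molecules at ωB97M-V/def2-TZVP//B3LYP-D3(BJ)/ma-def2-SVP (with p functions on hydrogen) in a conductor-like polarizable continuum model of acetonitrile that comes to 17.0 kcal/mol. Against this number, the blind forecast of 21.5 kcal/mol for the barrier in electronic energy above the separated molecules at ωB97M-V/def2-TZVP//B3LYP-D3(BJ)/ma-def2-SVP (with p functions on hydrogen) in a conductor-like polarizable continuum model of acetonitrile lies 4.5 kcal/mol over the calculated value.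

What remains is where on the path the saddle point sits. For this the bonds are followed by their bond orders; charges are IAO charges and bond orders are Wiberg bond orders in the IAO basis, at B3LYP-D3(BJ)/ma-def2-SVP (with p functions on hydrogen). The computed structure has Br5-C9 with a bond order of 0.29 at the transition state and C9-Br1 with a bond order of 0.30. Counted as progress, on average the two forming and breaking bonds stand at 50% of their change in bond order. As to the position, the blind forecast that the transition state would be central holds: the transition state is central.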